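Which bonds have to be made and broken? Read them off the reaction as drawn: `C[N+:8](=[CH2:3])[N-:9]C(=O)C(F)(F)F.FC(F)(F)OC[C:6]#[CH:7]>>C[N:8]1[CH2:3][C:6](COC(F)(F)F)=[CH:7][N:9]1C(=O)C(F)(F)F`. C3-C6 forms and N9-C7 forms. Those two bonds close the five-membered ring of the product. No bond breaks outright. C3-N8 drops to a single bond, and C6-C7, a triple bond in `C#CCOC(F)(F)F`, ends as a double bond.

Now look at the ends that meet. In `[CH2:3]=[N+:8](C)[N-:9]C(=O)C(F)(F)F`, C3 is the methylene end on N8, and N8 carries the formal plus charge. N9 carries the formal minus charge and the trifluoroacetyl group. In the alkyne, C6 bears the side chain and C7 is the terminal carbon. C3 therefore meets the inner alkyne carbon, and N9 meets the terminal one.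

As drawn, from left to right, this step is a 1,3-dipolar cycloaddition of an azomethine imine to an alkyne.

The saddle point and the minima on both sides were optimised at B3LYP-D3(BJ)/def2-SVP, and every other level here is a single point on those structures. What, then, are your open questions? How high is the barrier, what is the reaction energy, and how far do these two numbers differ from level to level?

What follows is electronic energy at B3LYP-D3(BJ)/def2-SVP in the gas phase, with each barrier counted from the separated molecules, wherever nothing else is named. The calculation finds a barrier that comes to 2.9 kcal/mol in electronic energy above the separated molecules at B3LYP-D3(BJ)/def2-SVP in the gas phase. The step as drawn comes with a reaction energy that comes to -64.8 kcal/mol in electronic energy between the separate, relaxed molecules of the two sides at B3LYP-D3(BJ)/def2-SVP in the gas phase.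

Now take the other levels, one name at a time. The first of them gives a barrier that comes to 10.8 kcal/mol in electronic energy above the separated molecules at B3LYP/6-31G(d)//B3LYP-D3(BJ)/def2-SVP in the gas phase. Beside it stands a reaction energy that comes to -57.0 kcal/mol in electronic energy between the separate, relaxed molecules of the two sides at B3LYP/6-31G(d)//B3LYP-D3(BJ)/def2-SVP in the gas phase. With B3LYP-D3(BJ)/def2-SVP as the reference, B3LYP/6-31G(d)//B3LYP-D3(BJ)/def2-SVP gives a barrier, counted from the separated molecules, that is 7.9 kcal/mol higher, in electronic energy in the gas phase.

What comes with another functional on the basis set of the optimisation? You get a barrier that comes to 2.3 kcal/mol in electronic energy above the separated molecules at PBE0-D3(BJ)/def2-SVP//B3LYP-D3(BJ)/def2-SVP in the gas phase. The step then has a reaction energy that comes to -73.5 kcal/mol in electronic energy between the separate, relaxed molecules of the two sides at PBE0-D3(BJ)/def2-SVP//B3LYP-D3(BJ)/def2-SVP in the gas phase. With B3LYP-D3(BJ)/def2-SVP as the reference, PBE0-D3(BJ)/def2-SVP//B3LYP-D3(BJ)/def2-SVP moves the barrier, counted from the separated molecules, by no more than 0.6 kcal/mol, in electronic energy in the gas phase: the two values count as about the same.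

Stay with that basis set for one further functional. Here you find a barrier that comes to 6.1 kcal/mol in electronic energy above the separated molecules at ωB97X-D/def2-SVP//B3LYP-D3(BJ)/def2-SVP in the gas phase. Its partner is a reaction energy that comes to -70.2 kcal/mol in electronic energy between the separate, relaxed molecules of the two sides at ωB97X-D/def2-SVP//B3LYP-D3(BJ)/def2-SVP in the gas phase. With B3LYP-D3(BJ)/def2-SVP as the reference, ωB97X-D/def2-SVP//B3LYP-D3(BJ)/def2-SVP gives a barrier, counted from the separated molecules, that is 3.2 kcal/mol higher, in electronic energy in the gas phase.

Now hold that functional and change the basis set. This gives a barrier that comes to 11.1 kcal/mol in electronic energy above the separated molecules at ωB97X-D/def2-TZVP//B3LYP-D3(BJ)/def2-SVP in the gas phase. With it goes a reaction energy that comes to -61.8 kcal/mol in electronic energy between the separate, relaxed molecules of the two sides at ωB97X-D/def2-TZVP//B3LYP-D3(BJ)/def2-SVP in the gas phase. With B3LYP-D3(BJ)/def2-SVP as the reference, ωB97X-D/def2-TZVP//B3LYP-D3(BJ)/def2-SVP gives a barrier, counted from the separated molecules, that is 8.2 kcal/mol higher, in electronic energy in the gas phase.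

One functional remains, on that same basis set. The calculation has a barrier that comes to 10.6 kcal/mol in electronic energy above the separated molecules at M06-2X/def2-TZVP//B3LYP-D3(BJ)/def2-SVP in the gas phase. The step here comes with a reaction energy that comes to -58.8 kcal/mol in electronic energy between the separate, relaxed molecules of the two sides at M06-2X/def2-TZVP//B3LYP-D3(BJ)/def2-SVP in the gas phase. With B3LYP-D3(BJ)/def2-SVP as the reference, M06-2X/def2-TZVP//B3LYP-D3(BJ)/def2-SVP gives a barrier, counted from the separated molecules, that is 7.7 kcal/mol higher, in electronic energy in the gas phase.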